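`CC(C)(C)/[CH:7]=[CH:8]/[CH:5]=[CH2:6].N#C[C:1]#[CH:9]>>CC(C)(C)[C@@H:7]1[CH:8]=[CH:5][CH2:6][CH:9]=[C:1]1C#N`

`C[Si](C)(C)/[CH:7]=[CH:8]/[CH:5]=[CH2:6].N#C[C:1]#[CH:9]>>C[Si](C)(C)[C@@H:7]1[CH:8]=[CH:5][CH2:6][CH:9]=[C:1]1C#N`

Taken from left to right as drawn, each of the two reactions is a Diels-Alder reaction with an alkyne as the dienophile.

The tert-butyl member has a tert-butyl group on C7 where the trimethylsilyl member has a trimethylsilyl group, and that is the one change between the two structures. The tert-butyl group is attached through its central carbon, the trimethylsilyl group through silicon. On the left-hand side of each reaction stand two molecules: an open-chain diene with the carbon chain C6, C5, C8, C7, and an alkyne with its triple bond between C9 and C1 and a cyano group on C1. On the right-hand side stands one molecule with a six-membered carbon ring, running C7, C8, C5, C6, C9, C1. In both members, C6-C9 forms, and C7-C1 forms. No link between two atoms is lost outright on the way across the arrow. C6-C5 drops to a single bond. C8-C7 drops to a single bond. C9-C1 drops to a double bond. C5-C8 rises to a double bond. The changed group stands directly on C7 on both sides, an atom whose bonds change: on the left it is an end of the diene chain, and on the right a ring carbon bonded to C1.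

The reaction energies compared come from the single level B3LYP-D3(BJ)/def2-SVP, for the gas phase; right-hand side less left-hand side, taken between the separate, relaxed molecules of the two sides: that is either member's reaction energy; lower means further towards the negative; at 1.0 kcal/mol or less apart, two reaction energies are too close to call; reactants and products keep the structures optimised at B3LYP-D3(BJ)/def2-SVP, where their harmonic frequencies are computed as well; free energy is meant at 298.15 K, with each molecule as an ideal gas at 1 atm; where two molecules become one, the free motion of two is traded for vibration in one, and the entropy so lost puts the reaction energy in free energy above the electronic one.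

In electronic energy, -65.5 kcal/mol is computed as the reaction energy of the tert-butyl member, -69.5 kcal/mol as that of the trimethylsilyl member: the trimethylsilyl member is lower in reaction energy by 4.0 kcal/mol.

In free energy the reaction energy of the tert-butyl member is -47.8 kcal/mol and that of the trimethylsilyl member -52.0 kcal/mol: the trimethylsilyl member is lower in reaction energy by 4.2 kcal/mol.

Run the trimethylsilyl member's reaction forwards and the tert-butyl member's backwards, on paper: the energy of that exchange is the trimethylsilyl member's reaction energy less the tert-butyl member's.

Between electronic energy and free energy the shifts in reaction energy are +17.7 kcal/mol for the tert-butyl member, +17.5 kcal/mol for the trimethylsilyl member; that takes the difference from -4.0 kcal/mol to -4.2 kcal/mol: a change of 0.2 kcal/mol.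

For this class the count runs over 112 pairs, which draw on 157 reactions: a pair's difference changes by a median of 0.4 kcal/mol, against 16.8 kcal/mol for a reaction energy alone, both as sizes; in eight pairs out of ten the change is 0.7 kcal/mol or less; for the 92 pairs that can be ranked in electronic energy, the ranking in free energy is the same in 90, reversed in none and too close to call in 2; the pairs counted for the class include this pair.

Looking ahead to the next pair of this class, estimate the difference in free energy by the one in electronic energy; eight times out of ten the two lie within 0.7 kcal/mol; in 90 of the 92 ranked pairs the lower member stays the same; single reaction energies are shifted at least twice as much, 16.8 kcal/mol against 0.4 kcal/mol in the median; agreement between the two settings is counted; the accuracy of the harmonic treatment is a separate matter.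

Carried over unchanged, this pair's difference would be off by 0.2 kcal/mol, within the 0.7 kcal/mol allowed; the ranking is the same both times: the trimethylsilyl member lies lower in electronic energy and in free energy.

How often such an estimate holds was counted on some computed cases of the class; for further cases it may hold less often.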